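Question: in `N#CC[C:6]1=[CH:7][C@@H:8](c2ccccc2)[N:3]=[N:9][CH2:2]1>>N#CC[C:6](/[CH:7]=[CH:8]\c1ccccc1)=[CH2:2].[N:3]#[N:9]`, the bonds C8-N3 and C2-N9 have to be broken; which other bonds change between the labelled atoms, and what sits at those atoms?

As drawn, from left to right, this step is a retro-Diels-Alder loss of dinitrogen from a 3,6-dihydropyridazine to a diene.

The two bonds that break, C8-N3 and C2-N9, are both carbon-nitrogen single bonds, and they are the two links between the nitrogen pair and the carbons of the ring. The reactant `N#CC[C:6]1=[CH:7][C@@H:8](c2ccccc2)[N:3]=[N:9][CH2:2]1` is a six-membered ring of four carbons and two nitrogens. Round the ring, N3 is bonded to C8, C8 to C7, C7 to C6, C6 to C2, C2 to N9, and N9 to N3. The ring holds two double bonds, C6-C7 and N3-N9, and its other four bonds are single.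

C8 bears the phenyl group and one hydrogen, and it is a stereocentre as drawn. C7 bears one hydrogen. C6 bears a cyanomethyl side chain, a methylene joined to a cyano group. C2 is a methylene carbon with two hydrogens. N3 and N9 bear no substituent.

Breaking C8-N3 and C2-N9 releases the two nitrogens from the ring as dinitrogen `[N:3]#[N:9]`, in which N9-N3 is a triple bond. The four carbons C2, C6, C7 and C8 stay connected, and no bond forms between atoms that are unbonded in the reactant. C6-C2 rises to a double bond, C7-C6 drops to a single bond, and C8-C7 rises to a double bond. No hydrogen changes its atom. The diene `[CH2:2]=[C:6](/[CH:7]=[CH:8]\c1ccccc1)CC#N` is an open chain: C2 is now a terminal methylene, and C8 is no longer a stereocentre, its phenyl group standing on a double bond drawn Z.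

In this class one molecule passes through the saddle point; level, geometries and harmonic frequencies: B3LYP-D3(BJ)/def2-SVP, gas phase; both barriers count from the reactant at its lowest located minimum. Zero-point energy is what a molecule's vibrations keep at absolute zero; a barrier takes in its change from starting point to saddle point. In electronic energy 9.9 kcal/mol, with zero-point energy 7.9 kcal/mol: this reaction's correction comes to -2.0 kcal/mol. Four in five of 337 counted reactions of the class show a correction from -2.0 kcal/mol to -1.6 kcal/mol, median -1.8 kcal/mol. A margin of 0.2 kcal/mol around the electronic barrier less 1.8 kcal/mol took in at least four in five of these reactions: keep it for a further reaction. 9.9 kcal/mol less 1.8 kcal/mol leaves 8.1 kcal/mol; computed: 7.9 kcal/mol; the gap, 0.2 kcal/mol, lies inside the margin.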